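`COC(=O)O[CH2:6][C:2](=O)[N:5]=[N+:1]=[N-:4]`

The bonds to be made and broken can be read from the labels on C6, C2, N5, N1 and N4 in `COC(=O)O[CH2:6][C:2](=O)[N:5]=[N+:1]=[N-:4]>>COC(=O)O[CH2:6][N:5]=[C:2]=O.[N:1]#[N:4]`. The step drawn here, read from left to right, is a Curtius rearrangement.

Which bonds are made, and which are broken? One bond forms: C6-N5, between the methylene carbon and the nitrogen bound to the carbonyl carbon. Two bonds break: C6-C2, which joins the methylene carbon to the carbonyl carbon, and N5-N1, which holds the azide chain together. Each of the two breaking bonds has one atom in common with the new bond: C6 in the first case, N5 in the second.

What becomes of the remaining bonds among the labelled atoms? C2-N5 is drawn single in the acyl azide `COC(=O)O[CH2:6][C:2](=O)[N:5]=[N+:1]=[N-:4]` and rises to a double bond in the isocyanate `COC(=O)O[CH2:6][N:5]=[C:2]=O`. N1-N4 is drawn double in the azide chain and triple in the dinitrogen `N#N`. The azide chain thus gives up two of its three nitrogens as a separate molecule, and N5 stays behind in the organic product.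

What does each reacting atom carry? C6 is a methylene group with two hydrogens and the single-bonded oxygen of a methyl carbonate group. Those three substituents stay on C6 on both sides of the arrow, and only its fourth neighbour changes, from C2 to N5. C2 bears a doubly bonded oxygen, which it keeps. It has three neighbours in the reactant and two in the product, where it stands between N5 and that oxygen. N5 has two neighbours on both sides, C2 and N1 in the reactant, C2 and C6 in the product. N1 carries the formal positive charge of the azide and N4 the formal negative charge, and both charges are gone in the dinitrogen.

What is left to ask? How far have C6-N5, C6-C2 and N5-N1 come at the saddle point, and where does this step stand among others of its class?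

Counted from the minimum at the reactant end of the path, the energies are electronic, at B3LYP-D3(BJ)/def2-SVP in the gas phase; how far a bond has come is measured by the share made of its change in Wiberg bond order from end to end of the path. This step's barrier is 38.3 kcal/mol and its reaction energy -49.4 kcal/mol. The saddle point has C6-N5 at 2.21 Å (bond order 0.15), C6-C2 at 1.63 Å (bond order 0.74) and N5-N1 at 1.80 Å (bond order 0.47). On the mean the three forming and breaking bonds have come 35% of their way at the saddle point; the 165 steps of its class computed alike show a median of 35%, eight of ten between 33% and 36%: this step lies at that median. Cut in two at their median reaction energy, -47.7 kcal/mol, these steps stand so: the more downhill half has its saddle points at a median of 35%, the other half at 35%: within a point of each other: in this class the two halves do not part; this step is of the more downhill half. Three classes computed alike, in the order of their median reaction energies, each with that median and with the median of how far the bonds have come at its saddle points: this step's class, 165 steps: -47.7 kcal/mol, 35%; a 1,3-dipolar cycloaddition of a sulfine (a thiocarbonyl oxide) to an alkene, 299 steps: -30.6 kcal/mol, 37%; a 1,3-dipolar cycloaddition of nitrous oxide to an alkene, 71 steps: +0.9 kcal/mol, 42%. On a next step of this step's class allow for 2 points to either side of the class's median: eight of ten or more of its steps lie within that. On the same geometries the more reliable ωB97M-V/def2-TZVP gives this step a barrier of 31.0 kcal/mol and a reaction energy of -57.6 kcal/mol. At ωB97M-V/def2-TZVP the median reaction energy for this step's class would be about -56 kcal/mol in place of -47.7 kcal/mol. At ωB97M-V/def2-TZVP the median reaction energy for the 1,3-dipolar cycloaddition of a sulfine to an alkene would be about -27 kcal/mol in place of -30.6 kcal/mol. At ωB97M-V/def2-TZVP the median reaction energy for the 1,3-dipolar cycloaddition of nitrous oxide to an alkene would be about -5 kcal/mol in place of +0.9 kcal/mol, so over half of the steps counted for it are downhill, not uphill.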